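Look at `[CH2:6]=[N+:1]=[N-:4].CC(C)O[C:5]1=[CH:8]CCC1>>CC(C)O[C@@:5]12CCC[C@@H:8]1[N:4]=[N:1][CH2:6]2` and ask what has to be made and what has to be broken. Two bonds have to be made, C6-C5 and N4-C8, and none is marked to break outright: C5-C8 drops to a single bond, and so does C6-N1. The isopropoxy group stays on C5, and C8 keeps its hydrogen. The product holds a new ring of five atoms: C5, C6, N1, N4 and C8.

The step drawn here, read from left to right, is a 1,3-dipolar cycloaddition of a diazo compound to an alkene.

So how high is the barrier of this step? Is it one number or several? In which kind of energy do you quote it, and from which starting point do you count it? You need a convention for all of this. The setting, unless another is named: electronic energy, ωB97M-V/def2-TZVP//B3LYP-D3(BJ)/def2-SVP, the gas phase, with a barrier measured from the separated molecules. For this saddle point the calculation finds a 21.9 kcal/mol barrier above the separated molecules, in electronic energy at ωB97M-V/def2-TZVP//B3LYP-D3(BJ)/def2-SVP in the gas phase.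

Now walk through the kinds of energy, one rung at a time. The first rung carries a 23.6 kcal/mol barrier above the separated molecules, in electronic energy with zero-point energy at ωB97M-V/def2-TZVP//B3LYP-D3(BJ)/def2-SVP in the gas phase. The next rung has a 22.5 kcal/mol barrier above the separated molecules, in enthalpy at ωB97M-V/def2-TZVP//B3LYP-D3(BJ)/def2-SVP in the gas phase.

And what comes with free energy? The computed value here is a 35.9 kcal/mol barrier above the separated molecules, in free energy (harmonic, 1 atm) at ωB97M-V/def2-TZVP//B3LYP-D3(BJ)/def2-SVP in the gas phase. Going from electronic energy to free energy (harmonic, 1 atm) at B3LYP-D3(BJ)/def2-SVP in the gas phase raises the barrier, counted from the separated molecules, by 14.0 kcal/mol.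

You have two choices left, the soft vibrations and the standard state. The treatment of low modes after Grimme gives each vibration an entropy between that of a harmonic oscillator and that of a free rotor, the closer to the rotor the softer the vibration, while zero-point energy and enthalpy stay harmonic. That treatment brings a 36.0 kcal/mol barrier above the separated molecules, in free energy (low modes after Grimme, 1 atm) at ωB97M-V/def2-TZVP//B3LYP-D3(BJ)/def2-SVP in the gas phase. The standard state is the last rung, and there you meet a 34.0 kcal/mol barrier above the separated molecules, in free energy (harmonic, 1 M) at ωB97M-V/def2-TZVP//B3LYP-D3(BJ)/def2-SVP in the gas phase and a 34.1 kcal/mol barrier above the separated molecules, in free energy (low modes after Grimme, 1 M) at ωB97M-V/def2-TZVP//B3LYP-D3(BJ)/def2-SVP in the gas phase.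

From where is all this counted? Up to now, from the two molecules apart. Now take the other starting point. Here the electronic count comes to a 26.8 kcal/mol barrier above the complex of the two partners, in electronic energy at ωB97M-V/def2-TZVP//B3LYP-D3(BJ)/def2-SVP in the gas phase. From this same zero the calculation has a 30.0 kcal/mol barrier above the complex of the two partners, in free energy (harmonic, 1 atm) at ωB97M-V/def2-TZVP//B3LYP-D3(BJ)/def2-SVP in the gas phase, and also a 29.0 kcal/mol barrier above the complex of the two partners, in free energy (low modes after Grimme, 1 atm) at ωB97M-V/def2-TZVP//B3LYP-D3(BJ)/def2-SVP in the gas phase. How far apart do the two zeros lie? Counted from the complex of the two partners the barrier in electronic energy at B3LYP-D3(BJ)/def2-SVP in the gas phase is 6.8 kcal/mol higher than counted from the separated molecules. One caution: in a basis of this size each partner borrows the other's basis functions once the two are close, which lowers the complex and the transition state by a few kcal/mol against the separated molecules (basis-set superposition).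

And where does the step lead? The calculation finds a reaction energy that comes to -28.5 kcal/mol between the minima at the two ends of the path, in electronic energy at ωB97M-V/def2-TZVP//B3LYP-D3(BJ)/def2-SVP in the gas phase. The path shows a reaction energy that comes to -20.8 kcal/mol between the minima at the two ends of the path, in electronic energy at B3LYP-D3(BJ)/def2-SVP in the gas phase.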